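`COc1ccc(/[N:7]=[CH:5]/[CH:4]=[C:9](/C)[CH3:8])cc1>>COc1ccc([NH:7]/[CH:5]=[CH:4]\[C:9](C)=[CH2:8])cc1`

`C/[C:9]([CH3:8])=[CH:4]/[CH:5]=[N:7]/c1ccc([N+](=O)[O-])cc1>>C[C:9](=[CH2:8])/[CH:4]=[CH:5]\[NH:7]c1ccc([N+](=O)[O-])cc1`

As drawn, from left to right, either reaction is a [1,5] sigmatropic shift of hydrogen from a methyl group, cis to the imine carbon and facing the lone pair of nitrogen, to the nitrogen of a 1-azadiene, giving a dienamine.

The two structures differ in one group, the aryl group on N7: the 4-methoxyphenyl member carries a 4-methoxyphenyl group there, the 4-nitrophenyl member a 4-nitrophenyl group. The ring is attached directly to N7, an atom that gains a bond, and the methoxy or nitro group stands further off, on the ring carbon para to the carbon bonded to N7. Each reactant is an azadiene: N7 is double-bonded to C5, C5 is joined to C4, and C4 is double-bonded to C9, which bears methyl groups. One of these methyl groups is C8, and H8 is one of its hydrogens. For both members, the H8-N7 bond forms and the H8-C8 bond breaks. In the same step, C8-C9 rises to a double bond, C9-C4 drops to a single bond, C4-C5 rises to a double bond and C5-N7 drops to a single bond. The aryl ring keeps its drawn bonds throughout. Each product is a dienamine, drawn with N7 and C9 cis across C4-C5; its nitrogen bears H8 and the aryl group, and C9 carries a methylene end, C8, beside the remaining methyl group.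

Which barrier is the lower is said only for gaps over 1.0 kcal/mol; the barriers are given at B3LYP-D3(BJ)/def2-SVP, in the gas phase, all of them; a barrier means, for both members, the height above the reactant at its lowest located minimum; no structure is optimised anew for the other kind of energy: geometries and harmonic frequencies are those of B3LYP-D3(BJ)/def2-SVP; the zero-point-corrected energy is the electronic energy plus the zero-point energy of the harmonic vibrations.

In electronic energy the barrier is 25.8 kcal/mol for the 4-methoxyphenyl member and 24.7 kcal/mol for the 4-nitrophenyl member; between the two lies a gap of 1.1 kcal/mol, the 4-nitrophenyl member being the lower.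

For the 4-methoxyphenyl member the barrier in the zero-point-corrected energy is 23.0 kcal/mol, for the 4-nitrophenyl member it is 21.9 kcal/mol: the 4-nitrophenyl member has the lower barrier, by 1.1 kcal/mol.

With the change of the kind of energy the 4-methoxyphenyl member's barrier moves by -2.8 kcal/mol and the 4-nitrophenyl member's by -2.8 kcal/mol: taken as the 4-nitrophenyl member's barrier less the 4-methoxyphenyl member's, the gap is -1.1 kcal/mol before the change and after, the same to the tenth.

With 59 pairs of 47 reactions of this class counted, by size, the median move is 2.8 kcal/mol for a barrier and 0.1 kcal/mol for a gap, and eight gaps of ten move by 0.2 kcal/mol or less; counted over the 44 pairs whose gap is called in electronic energy: the same order in the zero-point-corrected energy in 43, the other order in none, too close to call in 1; this pair is one of those counted.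

For a further pair of this class, the estimate of the gap in the zero-point-corrected energy is the gap in electronic energy, to within 0.2 kcal/mol in eight cases of ten; against a gap's 0.1 kcal/mol, a barrier's own median move is 2.8 kcal/mol: twice as much or more; none of these numbers says how accurate the harmonic treatment is.

The gap of this pair moves by 0.0 kcal/mol, which lies within the 0.2 kcal/mol that covers eight cases of ten; and the order stands: the lower barrier is the 4-nitrophenyl member's in electronic energy and in the zero-point-corrected energy.

How often such an estimate holds was counted on some computed cases of the class; for further cases it may hold less often.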